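Two bonds have to break in `COc1ccc([C:2]2=[C:8](C#N)[C@@H:1]3O[C@H:5]2[CH:3]=[CH:9]3)cc1>>COc1ccc(-[c:2]2[c:8](C#N)[cH:1]o[cH:5]2)cc1.[CH:9]#[CH:3]`: C1-C9 and C5-C3. The drawing marks no bond that forms. The step drawn here, read from left to right, is a retro-Diels-Alder loss of an alkyne from a 7-oxanorbornadiene to a furan.

In the reactant `COc1ccc([C:2]2=[C:8](C#N)[C@H:1]3[CH:9]=[CH:3][C@@H:5]2O3)cc1`, C1 and C5 are the two bridgehead carbons, and the ring oxygen links them. C1 is bonded to C8, which carries the cyano group; C5 is bonded to C2, which carries the methoxyphenyl group. C2 and C8 share one ring double bond, C3 and C9 share the other. C9 is bonded to C1 and C3 to C5, so the two breaking bonds both lead to one two-carbon bridge, and cutting both frees that bridge as `C#C`. The five-membered ring of the furan `COc1ccc(-[c:2]2[cH:5]o[cH:1][c:8]2C#N)cc1` keeps the oxygen, and the cyano group and the aryl group stand on neighbouring ring carbons. In the furan as drawn, C1-C8 and C2-C5 gain double-bond character and C8-C2 drops to a single bond. What the drawing leaves open is the timing of the two cuts, the height of the pass and its place on the path.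

What follows is electronic energy at B3LYP-D3(BJ)/def2-SVP in the gas phase wherever nothing else is named, with each barrier counted from the minimum at the reactant end of the path. By bond order is meant the Wiberg bond order in the IAO basis. On the path, the atoms to watch are C9 and C3: at 4% of the stretch of the path in which the bonds change the electronic energy at B3LYP-D3(BJ)/def2-SVP in the gas phase is 7.0 kcal/mol above the minimum at the reactant end of the path, with C1-C9 at 1.66 Å (bond order 0.91), C5-C3 at 1.68 Å (0.90).

Do C5-C3 and C1-C9 change together, or one after the other? Along the path C5-C3 and C1-C9 change together. In the calculation, along the path the bonds change in one stage. Taking each bond by its own course, C5-C3 is half changed at 45% of the stretch of the path in which the bonds change, and C1-C9 is half changed at 47% of that stretch.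

How high is the saddle point for the loss of the C3-C9 unit? The calculation finds a 40.4 kcal/mol barrier in electronic energy above the minimum at the reactant end of the path at B3LYP-D3(BJ)/def2-SVP in the gas phase, and beside it stands a 44.0 kcal/mol barrier in electronic energy above the minimum at the reactant end of the path at ωB97M-V/def2-TZVP//B3LYP-D3(BJ)/def2-SVP in the gas phase.

Where on the path does that saddle point lie? The transition state comes at 54% of the stretch of the path in which the bonds change, and judged by how far the bond changes have come, the transition state is late.

Which of C5-C3 and C1-C9 has come further there? At the transition state, C5-C3 and C1-C9 are about equally far along.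

Back at C9 and C3, at 54% of the stretch of the path in which the bonds change the electronic energy at B3LYP-D3(BJ)/def2-SVP in the gas phase is 40.4 kcal/mol above the minimum at the reactant end of the path, with C1-C9 at 2.16 Å (bond order 0.38), C5-C3 at 2.19 Å (0.37). At 54% of that stretch the path is not yet at its end: the energy there lies 24.9 kcal/mol above the minimum at the product end of the path. The whole step comes with a reaction energy of 15.5 kcal/mol in electronic energy between the minima at the two ends of the path at B3LYP-D3(BJ)/def2-SVP in the gas phase.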